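At the reactant end of the path stand two separate molecules, the ketene `O=C=C(F)F` and the alkyne `C#CC(C)(C)CC`. The step as drawn, with labels on the reacting atoms, is `O=[C:2]=[C:5](F)F.CCC(C)(C)[C:6]#[CH:7]>>CCC(C)(C)[C:6]1=[CH:7][C:2](=O)[C:5]1(F)F`. The step drawn here, read from left to right, is a [2+2] cycloaddition of a ketene with an alkyne to a cyclobutenone.

Read the ketene along its chain: the oxygen stands on C2, C2 is doubly bonded to C5, and C5 carries both fluorines. Read the alkyne from its end: C7 carries the hydrogen, C7 is triply bonded to C6, and C6 carries a quaternary carbon with two methyl groups and an ethyl group. The drawing asks for two new bonds. C5-C6 forms, joining the fluorinated carbon to the substituted alkyne carbon. C2-C7 forms, joining the carbonyl carbon to the end carbon of the alkyne. C5-C2 drops to a single bond. C7-C6, triple in the alkyne, is double in the product. The product `CCC(C)(C)[C:6]1=[CH:7][C:2](=O)[C:5]1(F)F` has a four-membered ring. Going round it, the atoms read C2, C5, C6, C7. The carbon-oxygen bond at C2 and both carbon-fluorine bonds at C5 stand on both sides of the drawing.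

Two conventions apply to everything below. Energies are given in electronic energy at B3LYP-D3(BJ)/def2-SVP in the gas phase and a barrier is counted from the complex of the two partners, unless something else is named. The bond orders are of Wiberg's kind, in the IAO basis.

Where on the path does the transition state lie? The transition state lies at 16% of the stretch of the path in which the bonds change.

The atoms to look at there are C2 and C7, then C5 and C6. 16% into the stretch of the path in which the bonds change, the electronic energy at B3LYP-D3(BJ)/def2-SVP in the gas phase stands at 5.0 kcal/mol above the complex of the two partners; C5-C6 is 2.85 Å long (bond order 0.07), C2-C7 is 1.99 Å long (0.34).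

How high is that transition state? The calculation finds a barrier of 5.0 kcal/mol at B3LYP-D3(BJ)/def2-SVP in the gas phase, in electronic energy, above the complex of the two partners. Right beside it stands a barrier of 8.2 kcal/mol at ωB97M-V/def2-TZVP//B3LYP-D3(BJ)/def2-SVP in the gas phase, in electronic energy, above the complex of the two partners.

Which of the two new bonds has come further at the transition state? At the transition state, C2-C7 is further along than C5-C6.

How far have the bond changes come there, taken over the whole set? Judged by how far the bond changes have come at the transition state, 19% on average (under 40% early, over 60% late), the transition state is early; the per cent of the stretch says where it lies on the way, which is another measure.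

Do C2-C7 and C5-C6 change together or one after the other? Along the path C2-C7 changes before C5-C6. Taking each new bond on its own, C2-C7 reaches half of its change at 22% of the stretch of the path in which the bonds change, and C5-C6 reaches half of its change at 63% of that stretch. In the calculation, the path runs in two stages through a single transition state, with no minimum between them.

Look once more at C5-C6 and C2-C7, the two bonds of the ring that are new. 98% into the stretch of the path in which the bonds change, the electronic energy at B3LYP-D3(BJ)/def2-SVP in the gas phase stands at 41.0 kcal/mol below the complex of the two partners; C5-C6 is 1.70 Å long (bond order 0.87), C2-C7 is 1.48 Å long (1.02). From the point at 98% of that stretch the energy has 29.7 kcal/mol yet to fall to the minimum at the product end of the path. The calculation gives a reaction energy of -70.7 kcal/mol at B3LYP-D3(BJ)/def2-SVP in the gas phase, in electronic energy, between the minima at the two ends of the path.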